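What can be trusted before any number is the drawing: `C[C:8](C)(c1ccoc1)[C:9](=[O:4])[N-:1][Br:3]>>C[C:8](C)(c1ccoc1)[N:1]=[C:9]=[O:4].[Br-:3]`. C9 is a carbonyl carbon, bonded to O4, to N1 and to C8. C8 carries two methyl groups and a furan ring. N1 bears the formal negative charge and Br3. Three drawn bonds change: C8-N1 forms, C8-C9 breaks and N1-Br3 breaks. C9-N1 rises to a double bond. C8 thus moves from C9 to N1, and Br3 ends as a free anion. The step drawn here, read from left to right, is a Hofmann rearrangement of an N-haloamide anion to an isocyanate and a halide ion.

How high is the climb from the reactant to the saddle point? Is that height one number or several? What changes with the kind of energy, what with the density functional, and what with the surrounding medium? Each question needs a stated convention before it can be answered. Unless the sentence names something else, read every energy as electronic energy at ωB97M-V/def2-TZVP on geometries from B3LYP-D3(BJ)/ma-def2-SVP (with p functions on hydrogen) in a conductor-like polarizable continuum model of water and every barrier as measured from the reactant at its lowest located minimum; the geometries were optimised in that medium too.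

The calculation finds a barrier that comes to 19.3 kcal/mol in electronic energy above the reactant at its lowest located minimum at ωB97M-V/def2-TZVP//B3LYP-D3(BJ)/ma-def2-SVP (with p functions on hydrogen) in a conductor-like polarizable continuum model of water. What becomes of that figure once the vibrations are counted? With zero-point energy included, the saddle point has a barrier that comes to 17.7 kcal/mol in electronic energy with zero-point energy above the reactant at its lowest located minimum at ωB97M-V/def2-TZVP//B3LYP-D3(BJ)/ma-def2-SVP (with p functions on hydrogen) in a conductor-like polarizable continuum model of water. Enthalpy, the next kind of energy, brings a barrier that comes to 17.9 kcal/mol in enthalpy above the reactant at its lowest located minimum at ωB97M-V/def2-TZVP//B3LYP-D3(BJ)/ma-def2-SVP (with p functions on hydrogen) in a conductor-like polarizable continuum model of water. Is free energy a separate answer? The saddle point there has a barrier that comes to 17.0 kcal/mol in free energy (harmonic, 1 atm) above the reactant at its lowest located minimum at ωB97M-V/def2-TZVP//B3LYP-D3(BJ)/ma-def2-SVP (with p functions on hydrogen) in a conductor-like polarizable continuum model of water.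

That figure treats every vibration as harmonic, the softest included, and the softest are the ones to question. The treatment of low modes after Grimme places each vibration's entropy between that of a harmonic oscillator and that of a free rotor, closer to the rotor the softer the vibration, and leaves zero-point energy and enthalpy harmonic. Treated that way, the saddle point has a barrier that comes to 17.2 kcal/mol in free energy (low modes after Grimme, 1 atm) above the reactant at its lowest located minimum at ωB97M-V/def2-TZVP//B3LYP-D3(BJ)/ma-def2-SVP (with p functions on hydrogen) in a conductor-like polarizable continuum model of water. What of the standard state? Changing it gives a barrier that comes to 17.0 kcal/mol in free energy (harmonic, 1 M) above the reactant at its lowest located minimum at ωB97M-V/def2-TZVP//B3LYP-D3(BJ)/ma-def2-SVP (with p functions on hydrogen) in a conductor-like polarizable continuum model of water. For the low-mode treatment, the same change gives a barrier that comes to 17.2 kcal/mol in free energy (low modes after Grimme, 1 M) above the reactant at its lowest located minimum at ωB97M-V/def2-TZVP//B3LYP-D3(BJ)/ma-def2-SVP (with p functions on hydrogen) in a conductor-like polarizable continuum model of water.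

What if the electronic energy itself comes from another functional? Keeping the structures of the saddle point and of the minima on both sides as B3LYP-D3(BJ)/ma-def2-SVP (with p functions on hydrogen) gave them, the barrier in electronic energy above the reactant at its lowest located minimum in a conductor-like polarizable continuum model of water is 12.4 kcal/mol at B3LYP-D3(BJ)/ma-def2-SVP (with p functions on hydrogen), 11.2 kcal/mol at B3LYP-D3(BJ)/def2-TZVP, 15.5 kcal/mol at PBE0-D3(BJ)/def2-TZVP, 18.3 kcal/mol at ωB97X-D/def2-TZVP and 19.3 kcal/mol at ωB97M-V/def2-TZVP.

One dependence remains to be tested. How much of the barrier rests on the surrounding medium? Going from the gas phase to a conductor-like polarizable continuum model of dichloromethane at B3LYP-D3(BJ)/ma-def2-SVP (with p functions on hydrogen), both on the geometries optimised in a conductor-like polarizable continuum model of water, in electronic energy, lowers the barrier, counted from the reactant at its lowest located minimum, by 2.7 kcal/mol. The next medium gets the same test: going from the gas phase to a conductor-like polarizable continuum model of acetonitrile at B3LYP-D3(BJ)/ma-def2-SVP (with p functions on hydrogen), both on the geometries optimised in a conductor-like polarizable continuum model of water, in electronic energy, lowers the barrier, counted from the reactant at its lowest located minimum, by 3.3 kcal/mol. The last test is this: going from the gas phase to a conductor-like polarizable continuum model of water at B3LYP-D3(BJ)/ma-def2-SVP (with p functions on hydrogen), both on the geometries optimised in a conductor-like polarizable continuum model of water, in electronic energy, lowers the barrier, counted from the reactant at its lowest located minimum, by 3.4 kcal/mol.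

Where does the step lead? The step ends with a -45.7 kcal/mol reaction energy in electronic energy between the minima at the two ends of the path at B3LYP-D3(BJ)/ma-def2-SVP (with p functions on hydrogen) in a conductor-like polarizable continuum model of water. The step also shows a -43.3 kcal/mol reaction energy in electronic energy between the minima at the two ends of the path at ωB97M-V/def2-TZVP//B3LYP-D3(BJ)/ma-def2-SVP (with p functions on hydrogen) in a conductor-like polarizable continuum model of water.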